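`CC(C)(C)O[C:3]1=[CH:4][CH2:8][S:9](=O)(=O)[C@@H:7]1C`

Which bonds have to be made and broken among C3, C4, C7, C8 and S9 in `CC(C)(C)O[C:3]1=[CH:4][CH2:8][S:9](=O)(=O)[C@@H:7]1C>>CC(C)(C)O/[C:3](=[CH:7]/C)[CH:4]=[CH2:8].O=[S:9]=O`?

The step drawn here, read from left to right, is a cheletropic loss of sulfur dioxide from a 3-sulfolene to a diene.

What is the starting molecule? It is `C[C@@H:7]1[C:3](OC(C)(C)C)=[CH:4][CH2:8][S:9]1(=O)=O`, a ring of five atoms that runs S9, C7, C3, C4, C8 and closes back on S9. S9 carries two oxygens, each drawn with a double bond, and nothing else beyond its two ring carbons. The ring holds one carbon-carbon double bond, between C3 and C4. C3 bears a tert-butoxy group through its oxygen, and C4 bears one hydrogen. C8 is a methylene carbon with two hydrogens. C7 bears a methyl group and one hydrogen, and it is the one stereocentre of the molecule, drawn with a defined configuration.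

Which bonds are lost? C7-S9 breaks. C8-S9 breaks. These are the two bonds that break, and S9 stands at one end of each. S9 departs with its two oxygens as `O=S=O`.

What happens among the carbons? C7-C3 rises to a double bond. C4-C8 rises to a double bond. C3-C4 drops to a single bond. The four carbons stay joined in the sequence C7, C3, C4, C8.

What is new in the product? The open chain `CC(C)(C)O/[C:3](=[CH:7]/C)[CH:4]=[CH2:8]` has two carbon-carbon double bonds joined through C3-C4. C8 is now a methylene end, and C4 keeps its hydrogen. C3 keeps the tert-butoxy group. C7, with its methyl group and hydrogen, is now a doubly bonded carbon, and the double bond to C3 is drawn with a defined geometry.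

Both barriers are electronic energies in the gas phase, counted from the reactant at its lowest located minimum, on geometries from B3LYP-D3(BJ)/def2-SVP.

Between M06-2X/def2-TZVP and ωB97M-V/def2-TZVP this step's barrier moves by +1.8 kcal/mol: from 35.9 kcal/mol to 37.7 kcal/mol.

Among the 477 steps of its class computed alike the median move is +2.1 kcal/mol; between +1.7 kcal/mol and +2.7 kcal/mol lie eight of ten: this step lies inside that span.

What to allow for on a next step of this class computed alike: 0.6 kcal/mol around the barrier at M06-2X/def2-TZVP with the class's median added, as in eight of ten or more of these steps.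

For this step the sum is 38.0 kcal/mol and the barrier at ωB97M-V/def2-TZVP 37.7 kcal/mol: 0.3 kcal/mol apart, within the allowance.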